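I begin with what the forecaster had in front of it. It could see the structures and the two bonds that change. It could see no number of the calculation. I write the step down as drawn: `c1(C[N:5]2CCC(C(=O)NC3CC3)CC2)oc2ccc(cc2n1)F.c1c([CH2:6][Br:1])ccc(F)c1>>O=C(NC1CC1)[C@H]1CC[N@@+:5](Cc2nc3cc(F)ccc3o2)([CH2:6]c2ccc(F)cc2)CC1.[Br-:1]`. The drawing shows a halide displacement at carbon by a tertiary amine. I read two changes off the drawing. N5-C6 forms. C6-Br1 breaks. In the substrate, N5 carries three carbons and no hydrogen. In the fluorobenzyl bromide, C6 is the methylene carbon between the fluorinated ring and Br1. In the products, N5 bears four carbons and a positive formal charge, and Br1 stands alone as bromide.

Now I retell the forecast. The forecaster reasoned that two neutral molecules must create a charge separation here. It reasoned that only the mutual attraction of the partners would stabilise that charge. The forecaster expected a late transition state. The forecaster thought the benzylic position would lower the barrier. It thought bromide a good leaving group. It judged N5 a fairly hindered nucleophile. It expected the heteroaryl methyl group to reduce the donating power of N5. The forecaster reasoned that joining two molecules into one would add a free energy cost to the electronic barrier. For the geometry, the forecaster expected lateness to stretch C6-Br1 strongly. It pictured N5-C6 as fairly advanced. It reasoned that benzylic stabilisation would keep that bond slightly longer than in a methyl case.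

I turn to the calculation. Behind both geometries and energies stands the neural network potential OrbMol v2. Barriers start from the separate molecules, as gas-phase free energy (1 atm, 298 K, low modes treated after Grimme), if nothing else is said.

What is the barrier? The computation gives a 39.1 kcal/mol barrier. The blind guess of 26.0 kcal/mol for the barrier lay 13.1 kcal/mol too low. A single starting conformer underlies the barrier.

I commit to that and move on to the geometry. What does the saddle point look like? The computed structure shows an angle N5-C6-Br1 of 160° in the transition structure. Wiberg bond orders and charges are from GFN2-xTB. The two bonds that change carry a bond order of 0.36 for N5-C6 at the saddle point and a bond order of 0.43 for C6-Br1.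

Next I take the breaking bond. Computed, it shows C6-Br1 of length 1.96 Å at the path's reactant end and a C6-Br1 distance of 2.61 Å in the transition structure. The forecast of 2.52 Å for C6-Br1 turned out 0.09 Å too short.

One bond remains, the forming one. Here I find an N5-C6 distance of 1.53 Å at the path's end and an N5-C6 distance of 1.97 Å in the transition state. The forecast of 2.07 Å for N5-C6 ended up 0.10 Å too long. The potential aims to copy ωB97M-V with def2-TZVPD.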